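A: Start with `[CH2:8]=[C:3](OC)[O:5][CH2:4]/[CH:6]=[CH:2]/C#N` as drawn. C3 carries a methoxy group, O5 and a double bond to the methylene end C8, which bears only hydrogens. O5 links C3 to the methylene carbon C4. C4 is joined to C6, and C6 is double-bonded to C2, the alkene end that bears the cyano group.

B: Which bonds must change to join the two ends?

A: C8-C2 forms and O5-C4 breaks. C3-O5 rises to a double bond and C4-C6 rises to a double bond. C8-C3 drops to a single bond and C6-C2 drops to a single bond. Written out with labels, that is `CO[C:3](=[CH2:8])[O:5][CH2:4]/[CH:6]=[CH:2]/C#N>>CO[C:3]([CH2:8][C@H:2](C#N)[CH:6]=[CH2:4])=[O:5]`. The product, `[CH2:4]=[CH:6][C@@H:2](C#N)[CH2:8][C:3](=[O:5])OC`, carries an ester group at C3, and C2 keeps its cyano group.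

B: Both paths make and break those same bonds, then. Where is the fork?

A: In the shape of the transition state alone. The reacting atoms C8, C3, O5, C4, C6 and C2 form a ring of six atoms at the transition state. One path goes by a chair, the other by a boat, and both share the product side.

B: What would one expect from the structures alone?

A: The forecaster expected that the chair path would lie clearly below the boat path. It reasoned that the chair would keep the two partial bonds staggered and the two fragments offset. The boat should stack the fragments and nearly eclipse the bonds around the reacting centres, and that should cost energy. The forecaster reasoned that the cyano group would point away from the ring in the chair at no penalty. The forecaster judged that the methoxy group would be unencumbered too, and that no ring constraint would force a boat. It thought that a small overlap in the boat might trim the gap but would not close it. For the calculation, barriers are counted from the reactant at its lowest located minimum; unless something else is named they are given in electronic energy, in the gas phase, at ωB97M-V/def2-TZVP//B3LYP-D3(BJ)/def2-SVP. The blind forecast that the chair path would have the lower barrier holds: the barrier in electronic energy above the reactant at its lowest located minimum at ωB97M-V/def2-TZVP//B3LYP-D3(BJ)/def2-SVP in the gas phase on the boat path, 29.6 kcal/mol, is higher than that on the chair path, 27.0 kcal/mol. As for the size of the separation, the blind forecast of 4.0 kcal/mol for the gap by which the chair path would lie below the other, both barriers taken in electronic energy above the reactant at its lowest located minimum at ωB97M-V/def2-TZVP//B3LYP-D3(BJ)/def2-SVP in the gas phase, came out 1.4 kcal/mol too large, which counts as a hit.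

B: So what does the fork come to?

A: The barrier in electronic energy above the reactant at its lowest located minimum at ωB97M-V/def2-TZVP//B3LYP-D3(BJ)/def2-SVP in the gas phase of the boat path lies 2.6 kcal/mol above that of the chair path. The chair path is favoured over the boat path, of the paths computed.

B: What sets the two transition states apart? Begin with how far the bonds have moved.

A: Charges are IAO charges and bond orders are Wiberg bond orders in the IAO basis, at B3LYP-D3(BJ)/def2-SVP. Read that way, the transition state is early in both paths.

B: Do the progress of the bonds and the charges on the reacting atoms part the paths?

A: The two paths are about the same in the mean share of their change in bond order that the two forming and breaking bonds have made, the charge on C8, the charge on O5, the charge on C4 and the charge on C2, all at the transition state.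

B: And the balance between the bond that forms and the bond that breaks?

A: The synchronicity at the chair transition state, 0.69, is larger than that at the boat transition state, 0.62.

B: Which of C8-C2 and O5-C4 has come further on each path?

A: At the chair transition state, O5-C4 is further along than C8-C2, and at the boat transition state, C8-C2 is less advanced than O5-C4.

B: Both paths arrive at the same structure. What does the calculation give for the reaction energy?

A: The reaction energy in electronic energy between the separate, relaxed molecules of the two sides at ωB97M-V/def2-TZVP//B3LYP-D3(BJ)/def2-SVP in the gas phase on the chair path, -33.2 kcal/mol, and that on the boat path, -33.2 kcal/mol, are about the same.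

B: One last check, with the functional used for the geometries. How do the two barriers stand there?

A: The barrier in electronic energy above the reactant at its lowest located minimum at B3LYP-D3(BJ)/def2-SVP in the gas phase on the chair path, 21.7 kcal/mol, is lower than that on the boat path, 23.7 kcal/mol.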